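`N#CC[N:4]=[N+:3]=[N-:8].COC(=O)C[C:5]#[CH:6]>>COC(=O)C[c:5]1[n:8][n:3][n:4](CC#N)[cH:6]1`

`C=CC[N:4]=[N+:3]=[N-:8].COC(=O)C[C:5]#[CH:6]>>C=CC[n:4]1[n:3][n:8][c:5](CC(=O)OC)[cH:6]1`

The two reactions drawn here belong to one class: read from left to right, each is a 1,3-dipolar cycloaddition of an azide to an alkyne.

The single change between the two drawings is the group on N4 of the azide: the cyanomethyl member has a methylene carrying a cyano group there, and the allyl member has a methylene carrying a vinyl end. The alkyne partner is the same molecule in both, a terminal alkyne: C6 bears a hydrogen, and C5 bears a methylene that leads on to a methyl ester. Each azide is a chain of three nitrogens, N4, N3 and N8, drawn with a positive charge on N3 and a negative charge on N8. In both members two new bonds form, N4-C6 and N8-C5, and no bond breaks outright. N3-N8 and C6-C5 stay in place as bonds of the new ring, and C6-C5 is no longer a triple bond. The changed group sits directly on a reacting atom, N4, which gains the bond to C6; the cyano group and the vinyl end lie one carbon away from N4 and remain unchanged in the products. Each product is a triazole with a five-membered ring. In it the varied group stands on N4, the ester side chain on C5 and the hydrogen on C6.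

No structure is optimised anew for the other kind of energy: geometries and harmonic frequencies are those of B3LYP-D3(BJ)/def2-SVP; which barrier is the lower is said only for gaps over 1.0 kcal/mol; the level and the medium stay the same throughout: B3LYP-D3(BJ)/def2-SVP, in the gas phase; the two barriers have one kind of zero: the separated molecules; the free energies are for 298.15 K, each molecule taken as an ideal gas at 1 atm; two freely moving molecules have become one body at the saddle point, which trades translation and rotation for vibration, and the free energy counts this trade where the electronic energy does not.

In electronic energy the calculation gives 13.4 kcal/mol for the cyanomethyl member and 13.5 kcal/mol for the allyl member; at 0.1 kcal/mol apart the two are too close to call.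

In free energy one finds a barrier of 25.2 kcal/mol for the cyanomethyl member and of 26.3 kcal/mol for the allyl member; between the two lies a gap of 1.1 kcal/mol, the cyanomethyl member being the lower.

From electronic energy to free energy the cyanomethyl member's barrier moves by +11.8 kcal/mol and the allyl member's by +12.8 kcal/mol; with its sign, as the allyl member's barrier less the cyanomethyl member's, the gap reads +0.1 kcal/mol and then +1.1 kcal/mol: a move of 1.0 kcal/mol.

For the 420 pairs counted in this class, which 327 reactions make up, 12.5 kcal/mol is the median size of a barrier's move and 0.5 kcal/mol that of a gap's; eight of ten gaps move by 1.0 kcal/mol or less; where the gap is called in electronic energy, in 226 pairs, the order holds in free energy in 165, turns in 3 and is too close to call in 58; this pair is among those counted.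

If a further pair of this class is in question, take the gap in electronic energy as the estimate of the gap in free energy, usually to within 1.0 kcal/mol; a barrier by itself moves by 12.5 kcal/mol in the median, at least twice as far as a gap (0.5 kcal/mol); the 1.0 kcal/mol comes from the spread of the gaps' moves and holds nothing of the error of the harmonic treatment.

This pair's own move of the gap, 1.0 kcal/mol, lies within the 1.0 kcal/mol of eight in ten; in electronic energy the two are too close to call; in free energy the cyanomethyl member has the lower barrier.

How often such an estimate holds was counted on some computed cases of the class; for further cases it may hold less often.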